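`CCOC(=O)[C@H]1[C@H](C)[C@@H:6]2[CH:3]=[N:1][C@@:8]1(C)[N:7]=[N:2]2`

Look at C8-N7 and N2-C6 in `CCOC(=O)[C@H]1[C@H](C)[C@@H:6]2[CH:3]=[N:1][C@@:8]1(C)[N:7]=[N:2]2>>CCOC(=O)[C@H]1[C@H](C)[CH:6]=[CH:3][N:1]=[C:8]1C.[N:2]#[N:7]`: which bonds have to be broken, and which have to be made? The step drawn here, read from left to right, is a retro-Diels-Alder loss of dinitrogen from the bridged adduct of an azine and an alkene or allene. What is the reactant? You have a bridged ring system with two bridgehead carbons, C6 and C8, joined by three bridges of two atoms each. One bridge is N7 and N2, double-bonded to each other. The second is C3 and N1, also double-bonded to each other, with C3 attached to C6 and N1 attached to C8. The third is a pair of saturated carbons. What sits at the reacting atoms? C6 bears a hydrogen, and its neighbour in the carbon bridge bears a methyl group. C8 bears a methyl group, and its neighbour in the carbon bridge bears the ethyl ester group. C3 bears a hydrogen. Now the answer to the question: C8-N7 and N2-C6 are the two bonds that break, and you will find no bond forming between atoms that were apart. N7-N2 rises to a triple bond, and that pair leaves as dinitrogen. What is new in the other product? It is a six-membered ring with N1 as its one nitrogen. C6-C3 rises to a double bond, C3-N1 drops to a single bond, and C8-N1 rises to a double bond. C6 and C3 now each bear one hydrogen and share that double bond, while C8 bears its methyl group beside the double bond to N1. Both barriers count from the reactant at its lowest located minimum, at B3LYP-D3(BJ)/def2-SVP in the gas phase, with geometries and harmonic frequencies of that level; in this class one molecule passes through the saddle point. To the electronic barrier is added the change in zero-point energy, the energy that a molecule's vibrations keep even at absolute zero. This step shows 6.9 kcal/mol as electronic barrier and 5.1 kcal/mol with zero-point energy, hence a correction of -1.8 kcal/mol. A median correction of -1.9 kcal/mol comes from 562 counted steps of the class; the range -2.0 kcal/mol to -1.7 kcal/mol covers four of five; the step told here lies inside that range. The electronic barrier of a further step, lowered by 1.9 kcal/mol, estimates the barrier with zero-point energy; the margin, 0.2 kcal/mol, was enough for at least four in five counted steps. The rule's answer for this step is 5.0 kcal/mol, the calculated barrier 5.1 kcal/mol; they part by 0.1 kcal/mol: inside the margin.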